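At the reactant end of the path, before any bond has started to change, there are two separate molecules, and the whole step as drawn is `C[CH:3]=[C:1]=O.c1csc([CH:8]=[O:9])c1>>C[C@@H:3]1[C:1](=O)[O:9][C@@H:8]1c1cccs1`. As drawn, from left to right, this step is a [2+2] cycloaddition of a ketene with a carbonyl compound to a beta-lactone. The ketene is `C[CH:3]=[C:1]=O`. Its central carbon, C1, has a double bond to its own oxygen and a double bond to C3, and it carries nothing else. C3 is the other end of that carbon-carbon double bond, and it bears one hydrogen and one methyl group. The carbonyl compound is `c1csc([CH:8]=[O:9])c1`, an aldehyde. Its carbon, C8, is double-bonded to O9, carries one hydrogen, and is joined directly to a thiophene ring at the ring carbon next to sulfur. The thiophene is a five-membered ring of four carbons and one sulfur. O9 has no other partner in the aldehyde.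

The product end of the path is `C[C@@H:3]1[C:1](=O)[O:9][C@@H:8]1c1cccs1`. Reading across from one side of the reaction to the other, two new bonds are needed. C3-C8 forms, joining the carbon that bears the methyl group to the carbon that bears the thiophene ring. C1-O9 forms, joining the central carbon of the ketene to the aldehyde oxygen. In the same step C3-C1 drops to a single bond, and C8-O9 drops to a single bond. No bond is drawn as broken, and every atom of both molecules ends up in the product.

The product holds a four-membered ring of three carbons and one oxygen. Going round it, C1 is joined to O9, O9 to C8, C8 to C3, and C3 back to C1. C1 keeps its own oxygen as a double bond outside the ring, so it is the carbonyl carbon of the lactone. C3 keeps its methyl group and its hydrogen. C8 keeps its hydrogen and the thiophene ring. Each of these two carbons now carries four different groups, and the product is drawn with both stereocentres defined. The thiophene ring is drawn the same on both sides of the reaction. What the path can tell is how far the two new bonds have come at the saddle point.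

A bond's progress is the share made of its change in Wiberg bond order from end to end of the path; the energies, electronic, in the gas phase, at B3LYP-D3(BJ)/def2-SVP, count from the complex of the two partners. This step's barrier is 23.2 kcal/mol and its reaction energy -22.9 kcal/mol. At the saddle point C3-C8 measures 2.56 Å (bond order 0.22) and C1-O9 measures 1.62 Å (bond order 0.60). There the two forming bonds have come 40% of their way on the mean; in its class, 342 steps computed alike, the median is 34% and eight of ten lie between 29% and 41%: this step lies at the upper edge of that span, within a point of its end. These steps split at their median reaction energy, -30.7 kcal/mol: the more downhill half has its saddle points at a median of 32%, the other half at 36%: 4 points apart, the more downhill half the less far along, but step by step the tie is weak (a correlation of +0.33 between reaction energy and progress; under +0.50): in this class the two halves do not part clearly; this step is of the less downhill half. Taken class by class, 87 classes computed alike: the classes' saddle points lie at a median of 27% in the third with the most downhill median reaction energies (-107.9 kcal/mol to -31.5 kcal/mol), 39% in the middle third, 51% in the third at the uphill end (-9.5 kcal/mol to +39.7 kcal/mol); this step's class, at -30.7 kcal/mol, belongs to the middle third; for related steps textbooks know this direction, the more downhill the earlier the saddle point, as the Hammond postulate. A next step of this step's class has 7 points to allow for around the class's median: eight of ten or more of its steps keep within that.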